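Let us start with what is drawn on the board. The first partner is `CC(=O)[CH:7]=[N+:1]=[N-:8]`: C7 carries one hydrogen and an acetyl group, and it is tied to N1, which bears the formal positive charge, with N8 at the open end bearing the negative one. The other partner is `C/[CH:6]=[CH:3]/[N+](=O)[O-]`: C6 holds a methyl group, C3 holds the nitro group, and the two substituents lie on opposite sides of the double bond. The product is `CC(=O)[C@@H:7]1[N:1]=[N:8][C@H:3]([N+](=O)[O-])[C@H:6]1C`, a ring of five atoms as drawn.

We read the changes off the two drawings. C7-C6 forms, and N8-C3 forms. C7-N1 drops to a single bond, and C6-C3 drops to a single bond. At the saddle point the reacting atoms C7, N1, N8, C3 and C6 make a ring of five atoms, with the acetyl carbonyl group s-trans to the C7-N1 bond.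

How high is the barrier of this step? And what do we mean when we say the barrier? We fix our convention before any value goes on the board: barriers are counted from the separated molecules; unless something else is named they are given in electronic energy, in the gas phase, at ωB97M-V/def2-TZVP//B3LYP-D3(BJ)/def2-SVP.

With that settled, we write down a barrier in electronic energy above the separated molecules at ωB97M-V/def2-TZVP//B3LYP-D3(BJ)/def2-SVP in the gas phase that comes to 13.7 kcal/mol.

From where do we count? There is a second starting point to look at. For it the computed geometries give a barrier in electronic energy above the complex of the two partners at ωB97M-V/def2-TZVP//B3LYP-D3(BJ)/def2-SVP in the gas phase that comes to 21.4 kcal/mol. How far apart do the two zeros lie at the level of the geometries themselves? There, counted from the complex of the two partners the barrier in electronic energy at B3LYP-D3(BJ)/def2-SVP in the gas phase is 9.8 kcal/mol higher than counted from the separated molecules. The depth of the complex is no sharp number here: in a double-zeta basis close partners borrow each other's basis functions, and that lowers both the complex and the transition state by a few kcal/mol against the separated molecules.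

What do the same geometries give at other levels? Side by side, on the geometries optimised at B3LYP-D3(BJ)/def2-SVP, the saddle point's and those of the minima on both sides, the barrier in electronic energy above the separated molecules in the gas phase comes to 9.7 kcal/mol at B3LYP-D3(BJ)/def2-SVP, 8.8 kcal/mol at B3LYP-D3(BJ)/6-31G(d), 15.3 kcal/mol at M06-2X/def2-TZVP, 16.2 kcal/mol at ωB97X-D/def2-TZVP and 13.7 kcal/mol at ωB97M-V/def2-TZVP. Against the geometry's own level, going from B3LYP-D3(BJ)/def2-SVP to B3LYP-D3(BJ)/6-31G(d)//B3LYP-D3(BJ)/def2-SVP, in electronic energy in the gas phase, moves the barrier, counted from the separated molecules, by 0.9 kcal/mol, which counts as about the same. Next, going from B3LYP-D3(BJ)/def2-SVP to M06-2X/def2-TZVP//B3LYP-D3(BJ)/def2-SVP, in electronic energy in the gas phase, raises the barrier, counted from the separated molecules, by 5.6 kcal/mol. Then, going from B3LYP-D3(BJ)/def2-SVP to ωB97X-D/def2-TZVP//B3LYP-D3(BJ)/def2-SVP, in electronic energy in the gas phase, raises the barrier, counted from the separated molecules, by 6.5 kcal/mol.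

What does a surrounding medium do to this number? For the acetonitrile models, going from the gas phase to a conductor-like polarizable continuum model of acetonitrile at B3LYP-D3(BJ)/def2-SVP, in electronic energy, raises the barrier, counted from the separated molecules, by 1.4 kcal/mol, while going from the gas phase to the SMD (solvation model based on density) continuum model of acetonitrile at B3LYP-D3(BJ)/def2-SVP, in electronic energy, moves the barrier, counted from the separated molecules, by 0.9 kcal/mol, which counts as about the same. For the toluene models, going from the gas phase to a conductor-like polarizable continuum model of toluene at B3LYP-D3(BJ)/def2-SVP, in electronic energy, moves the barrier, counted from the separated molecules, by 0.9 kcal/mol, which counts as about the same, and going from the gas phase to the SMD (solvation model based on density) continuum model of toluene at B3LYP-D3(BJ)/def2-SVP, in electronic energy, raises the barrier, counted from the separated molecules, by 1.3 kcal/mol.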